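The forecaster judged the aldehyde to be only weakly activated. I write the step down before I go on: `Cl[C:9]([CH:3]=[CH2:5])=[CH2:6].FC[CH:2]=[O:1]>>FC[C@@H:2]1[CH2:5][CH:3]=[C:9](Cl)[CH2:6][O:1]1`. The step drawn here, read from left to right, is a hetero-Diels-Alder reaction of a diene with a heterodienophile. Partner A is `[CH2:5]=[CH:3][C:9](=[CH2:6])Cl`, which bears C3, C5, C6 and C9, and partner B is `[O:1]=[CH:2]CF`, which bears O1 and C2.

I read the labels. C2 is the aldehyde carbon and O1 is its oxygen. The fluoromethyl group stands on C2. C5 and C6 are the two methylene ends of the diene. C9 bears the chlorine, and C3 bears a hydrogen. C5-C2 forms. C6-O1 forms. C3-C9 rises to a double bond. C5-C3 drops to a single bond. C9-C6 drops to a single bond. C2-O1 drops to a single bond. The product ring has six atoms: O1, C2, C5, C3, C9 and C6. I commit to that reading.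

Now I walk the forecaster's road. The forecaster reasoned that the fluoromethyl group would make C2 somewhat more electrophilic. The forecaster reasoned that no conjugating acceptor would help the aldehyde. The forecaster concluded that neither partner would be strongly polarized. A large orbital gap should come of that, and that gap should push the barrier up.

Next the two forming bonds. The forecaster reasoned that C5 would act as a nucleophilic end toward the electrophilic C2. C5-C2 should therefore be the shorter of the two. The forecaster reasoned that C6-O1 would stay long because the oxygen lone pairs would not be the reacting pi system and the chlorine at C9 would withdraw from C6. The forecaster concluded that one advanced bond and one long bond would place the transition state centrally on the path.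

I leave the forecast there and open the calculation. Along the path the bonds change in one stage. The saddle point has a single imaginary frequency of 539i cm-1. I look at how that motion divides. C5-C2 makes up 61% of the stretching of the two forming bonds in the imaginary mode, and C6-O1 makes up 39% of the stretching of the two forming bonds in the imaginary mode.

I take the carbon-carbon bond now. The optimised structure has C5-C2 at 2.06 Å at the transition state. The forecast of 2.05 Å for C5-C2 turned out 0.01 Å too short, which counts as a hit. On to the carbon-oxygen bond, where the saddle point holds C6-O1 at 2.04 Å. The forecast of 2.45 Å for C6-O1 turned out 0.41 Å too long. For scale I look at the finished ring, with C5-C2 at 1.53 Å at the product end of the path and C6-O1 at 1.41 Å.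

I need a measure of progress next. By bond order is meant the Wiberg bond order in the IAO basis, by charge the IAO charge, at B3LYP-D3(BJ)/def2-SVP. The saddle point shows a bond order of 0.45 for C5-C2 at the transition state and a bond order of 0.35 for C6-O1. The diene chain carries a bond order of 1.38 for C3-C9, a bond order of 1.43 for C5-C3 and a bond order of 1.46 for C9-C6. The carbonyl unit shows a bond order of 1.45 for C2-O1. I put the two forming bonds on a scale from start to end. C5-C2 has made 45% of its change in bond order. C6-O1 has made 36% of its change in bond order. On average the two forming bonds stand at 41% of their change in bond order. The blind forecast that the transition state would be central holds: this is a central transition state.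

Now the cost, and I fix the convention. The level is ωB97M-V/def2-TZVP//B3LYP-D3(BJ)/def2-SVP in the gas phase, the energies are given in electronic energy and a barrier is counted from the separated molecules, unless something else is named. This step's numbers are for its exo transition state, which lies above the endo one. I start with the two partners apart. Partner A carries an electronic distortion energy of partner A of 25.5 kcal/mol at B3LYP-D3(BJ)/def2-SVP in the gas phase. Partner B carries an electronic distortion energy of partner B of 13.8 kcal/mol at B3LYP-D3(BJ)/def2-SVP in the gas phase. Set against those stands an electronic interaction energy of -19.4 kcal/mol between the two distorted partners at the transition state at B3LYP-D3(BJ)/def2-SVP in the gas phase. The overall step ends at a reaction energy that comes to -30.5 kcal/mol between the separate, relaxed molecules of the two sides, in electronic energy at ωB97M-V/def2-TZVP//B3LYP-D3(BJ)/def2-SVP in the gas phase. For the climb I begin with the geometry level, which gives a barrier that comes to 19.8 kcal/mol above the separated molecules, in electronic energy at B3LYP-D3(BJ)/def2-SVP in the gas phase. The figure I commit to is a barrier that comes to 25.7 kcal/mol above the separated molecules, in electronic energy at ωB97M-V/def2-TZVP//B3LYP-D3(BJ)/def2-SVP in the gas phase. The blind forecast of 28.0 kcal/mol for the barrier in electronic energy above the separated molecules at ωB97M-V/def2-TZVP//B3LYP-D3(BJ)/def2-SVP in the gas phase turned out 2.3 kcal/mol too high.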